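`C/[C:1](N)=[C:7](N)\[N:5]=[CH:9]/N`

A methyl group and an amino group sit on C1, an amino group sits on C7, and an amino group and a hydrogen sit on C9, while N5 between C7 and C9 bears no group, in the step `C/[C:1](N)=[C:7](N)\[N:5]=[CH:9]/N>>C[C:1]1(N)[CH:9](N)[N:5]=[C:7]1N`. A class here gathers steps in which the same bonds change; in this step a carbon-carbon bond forms, a carbon-nitrogen single bond becomes a double bond, a carbon-carbon double bond becomes a single bond and a carbon-nitrogen double bond becomes a single bond; its fellow members are steps that start from one molecule, from a public data set, recomputed here. In the steps of one class the same bonds change and the same ones share an atom; the members have at most 10 non-hydrogen atoms. The reactant is an open-chain azadiene: C1 and C7 share a double bond, C7 and N5 a single bond, and N5 and C9 a double bond, with C1 and C9 unbonded at the two ends of the chain. Between these two ends C1-C9 forms. C7-C1 drops to a single bond, C7-N5 rises to a double bond, and C9-N5 drops to a single bond. At the saddle point C1, C7, N5 and C9 form a ring of four atoms. The product is a four-membered ring of three carbons and one nitrogen, closed by the new carbon-carbon bond. C1 now bears the methyl group, the amino group and two ring carbons; C9 bears the hydrogen, the amino group, a ring carbon and the ring nitrogen. Both barriers are electronic energies in the gas phase, counted from the minimum at the reactant end of the path, on geometries from B3LYP-D3(BJ)/def2-SVP. From B3LYP/def2-SVP to B3LYP-D3(BJ)/def2-SVP this step's barrier goes from 40.9 kcal/mol to 41.0 kcal/mol: by +0.1 kcal/mol. Among the 289 steps of its class computed alike the median move is -0.3 kcal/mol; between -0.8 kcal/mol and +0.1 kcal/mol lie eight of ten: this step lies at the upper edge of that span. The class's median move, -0.3 kcal/mol, is small: what counts on a next step of this class computed alike is the allowance: the barrier at B3LYP/def2-SVP with the median added came within 0.5 kcal/mol of the barrier at B3LYP-D3(BJ)/def2-SVP in eight of ten or more of these steps. If nothing is added, this step's barrier at B3LYP/def2-SVP is 0.1 kcal/mol off the one at B3LYP-D3(BJ)/def2-SVP; the sum with the median, 40.6 kcal/mol, is 0.4 kcal/mol off, within the allowance; for this one step adding the median widens the miss. This step belongs to the 289 steps counted.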